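The bonds to be made and broken are read off the labelled atoms of the reaction `CC(C)(C)[C:3]#[N+:8][CH-:9][C:6](C)=[CH2:4]>>CC(C)(C)[C:3]1=[N:8][CH:9]=[C:6](C)[CH2:4]1`. The step drawn here, read from left to right, is a 1,5-electrocyclisation of a C-vinyl nitrile ylide. The reactant is an open chain of five atoms, C3, N8, C9, C6 and C4. C3 carries a tert-butyl group and is triply bonded to N8, which bears the formal positive charge. N8 is joined to C9, a carbon with one hydrogen and the formal negative charge. C9 is bonded to C6, which carries a methyl group and is doubly bonded to C4, the terminal methylene carbon. One bond forms, C3-C4, between the two ends of the chain, and no bond breaks. C3-N8 drops to a double bond, C6-C4 drops to a single bond, and C9-C6 rises to a double bond. The product is a neutral five-membered ring closed by C3-C4, in which C3 bears the tert-butyl group and has N8 and C4 as its ring neighbours, and C4 is a ring methylene. Gas phase, electronic energies, barriers from the reactant at its lowest located minimum; the geometries come from B3LYP-D3(BJ)/def2-SVP. The barrier of this step: 15.1 kcal/mol at B3LYP/def2-SVP; 13.7 kcal/mol at B3LYP-D3(BJ)/def2-SVP; the move, -1.4 kcal/mol. The median move among 145 steps of its class computed alike is -1.1 kcal/mol; eight of ten moves range from -2.5 kcal/mol to -0.3 kcal/mol: this step lies inside that span. The class's median move, -1.1 kcal/mol, is smaller than the allowance, so it is the allowance that counts; the barrier at B3LYP-D3(BJ)/def2-SVP of a next step computed alike is estimated by its barrier at B3LYP/def2-SVP with the class's median added, give or take 1.4 kcal/mol: for eight of ten or more of the counted steps the allowance was enough. Taken as it is, this step's barrier at B3LYP/def2-SVP misses the one at B3LYP-D3(BJ)/def2-SVP by 1.4 kcal/mol; the sum comes to 14.0 kcal/mol with the median, 0.3 kcal/mol away: within the allowance. This step is one of the 145 steps counted.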